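As drawn, the reactant `[CH2:7]=[CH:8][C:3](=C)[CH2:2][NH:9]C` carries a secondary amine whose nitrogen N9 bears a methyl group, the hydrogen H9 and the methylene carbon C2. C2 is joined to C3, an inner carbon of a diene. C3 carries a methylene group through a double bond that takes no part in the step, and it is also bonded to C8, which is doubly bonded to the terminal carbon C7. The labelled reaction is `C=[C:3]([CH:8]=[CH2:7])[CH2:2][NH:9]C>>C[N:9]=[CH2:2].C=[C:3]=[CH:8][CH3:7]`. The products are `[CH2:2]=[N:9]C` and `C=[C:3]=[CH:8][CH3:7]`. Reading reactant against products, C7-H9 forms, N9-H9 breaks and C2-C3 breaks. C2-N9 rises to a double bond, C8-C3 rises to a double bond, and C7-C8 drops to a single bond. The six reacting atoms H9, N9, C2, C3, C8 and C7 make up a ring at the transition state.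

What would one expect from these structures alone? The forecaster pictured electrons moving round this ring through a single saddle with no intermediate, so it expected one stage. The forecaster reasoned that turning the conjugated diene into a cumulene should be costly, and that the product side should therefore lie above the reactant in energy. From this it inferred that the transition state would be late. Within the single event the forecaster expected the transfer of hydrogen to C7 to run ahead of the cleavage of the carbon-carbon bond. It reasoned that the polar bond from nitrogen to hydrogen should loosen as the lone pair begins to push, and that the strong carbon-carbon single bond would give way only once the new double bonds are largely in place. For the barrier the forecaster thought of a strong bond from nitrogen to hydrogen and of the unfavourable cumulene, and it expected a value toward the upper part of the range it assumed for such fragmentations.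

Two conventions are needed to follow the path. On the energies, barriers are counted from the minimum at the reactant end of the path; unless something else is named they are given in electronic energy, in the gas phase, at B3LYP-D3(BJ)/def2-SVP. On the bonds, the bond orders are of Wiberg's kind, in the IAO basis.

The place to look on the reactant side is the gap between H9 and C7, set against the two bonds that are to break: at 25% of the stretch of the path in which the bonds change the electronic energy at B3LYP-D3(BJ)/def2-SVP in the gas phase is 35.9 kcal/mol above the minimum at the reactant end of the path, with C7-H9 at 1.81 Å (bond order 0.08), N9-H9 at 1.04 Å (0.83), C2-C3 at 1.92 Å (0.75). Where is the top of the path? The calculation gives a barrier of 57.4 kcal/mol in electronic energy above the minimum at the reactant end of the path at B3LYP-D3(BJ)/def2-SVP in the gas phase. Beside it stands a barrier of 62.9 kcal/mol in electronic energy above the minimum at the reactant end of the path at ωB97M-V/def2-TZVP//B3LYP-D3(BJ)/def2-SVP in the gas phase. On the height: the blind forecast of 42.0 kcal/mol for the barrier in electronic energy above the minimum at the reactant end of the path at B3LYP-D3(BJ)/def2-SVP in the gas phase came out 15.4 kcal/mol too low. On the position of the saddle: the blind forecast that the transition state would be late does not hold: judged by how far the bond changes have come, the transition state is central.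

Beyond the saddle the same three contacts are worth reading again near the product end, where the two fragments are parting: at 97% of the stretch of the path in which the bonds change the electronic energy at B3LYP-D3(BJ)/def2-SVP in the gas phase is 39.9 kcal/mol above the minimum at the reactant end of the path, with C7-H9 at 1.11 Å (bond order 0.88), N9-H9 at 1.95 Å (0.05), C2-C3 at 2.54 Å (0.06). On the shape of the path: the blind forecast that the path would run in one stage holds: the path runs in one stage. On the sequence of hydrogen transfer and cleavage: the forecast that C7-H9 would change before C2-C3 along the path has the numbers above leaning against it: they put C2-C3 ahead early on the path, though not by enough on every measure for a firm call.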